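`Cc1ccc(-c2ccc3c(n2)CCC[C:4]3=[O:1])cc1.[IrH+:6]1<-2<-3<-4<-5(<-[cH]6[cH-]5[cH]2[cH]3[cH]64)<-[NH:3](CC[O:5]1)C`

Next to Ir6 stand a hydride, H6, and the amine nitrogen N3, which carries H3 and a methyl group and is joined through two carbons to the oxygen O5. The ketone partner has its carbonyl carbon C4 bonded to O1, in a six-membered ring fused to a pyridine ring that carries a tolyl group. The step is drawn here:

`Cc1ccc(-c2ccc3c(n2)CCC[C:4]3=[O:1])cc1.[IrH+:6]1<-2<-3<-4<-5(<-[cH]6[cH-]5[cH]2[cH]3[cH]64)<-[NH:3](CC[O:5]1)C>>Cc1ccc(-c2ccc3c(n2)CCC[C@H:4]3[OH:1])cc1.[Ir+:6]<-1<-2<-3<-45([O:5]CC[N:3]5C)<-[cH]5[cH]4[cH]3[cH-]1[cH]52`

The step is the reduction of a carbonyl group by an iridium hydride and the amine bound beside it. At the start Ir6 carries cyclopentadienyl and an amino alkoxide. The whole is neutral, as the charges drawn on the metal and on its ring cancel. The source of the geometries and energies is OrbMol v2, a neural network potential. In the drawing C4-H6 and O1-H3 form, and Ir6-H6 and N3-H3 break. The two molecules lie together as a single complex at the start and at the end. The aromatic ring on C4 faces the ring ligand of Ir6, and the opposite arrangement was not computed.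

The forecaster was given the drawing, the kind of step, the method and a note on the starting form, but no number. The forecaster took the start as an iridium hydride whose nitrogen N3 held an acidic proton H3, with the ketone presumably docked through a hydrogen bond from H3 to O1, and judged the step outer-sphere and concerted, with the hydride leading and the proton following late. It reasoned that the alkoxide arm and the electron-rich ring made the hydride nucleophilic, while the electron-poor pyridine ring made C4 electrophilic, and that a stacking contact between the aryl and cyclopentadienyl rings added some attraction at the saddle point. From these it settled on a low barrier. It weighed the cost of leaving the metal as an electron-poor amido species, eased by donation from nitrogen and the alkoxide oxygen, against the gain from turning the carbonyl into an alcohol, and with a hydrogen bond from the new alcohol to the amido nitrogen or alkoxide it judged the energy change slightly downhill. For the saddle point it pictured an early to central hydride transfer, with the metal-hydride bond only a little stretched and the hydride still far from C4.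

The findings run in turn through the hydride, the proton and the bonds at the metal. At the saddle point the hydride lies nearer to carbon than to the metal but still bridges both, and the proton is on the move. Ir6-H6 moves from 1.59 Å in the reactant form to 1.97 Å at the transition state. C4-H6 is 1.22 Å at the saddle point and 1.10 Å in the product form. The guess for Ir6-H6 in the transition structure, 1.74 Å, came out 0.23 Å too short. The forecast of 1.58 Å for C4-H6 at the saddle point came out 0.36 Å too long. In the reactant form N3-H3 is 1.02 Å, at the transition state 1.17 Å. O1-H3 is 0.97 Å in the product form. No length is given for O1-H3 at the transition state, where the method is less sure. In the reactant form O1-C4 is 1.22 Å, at the saddle point 1.33 Å, in the product form 1.42 Å. Ir6-N3 moves from 2.14 Å in the reactant form to 2.09 Å in the transition state and to 1.94 Å in the product form. At the saddle point Ir6-O5 reads 1.98 Å; it is 2.05 Å in the reactant form and 1.96 Å in the product form. The angle Ir6-H6-C4 is 149° in the transition structure. The angle N3-H3-O1 measures 170° in the transition structure.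

OrbMol v2 imitates ωB97M-V/def2-TZVPD, and a small network taught at this level on similar steps corrected the electronic energies. Zero-point energy is not part of the electronic energies, and a hydrogen moves in this step. Values are gas-phase electronic energy, measured from the first minimum. The step passes through a saddle point 23.6 kcal/mol above the start. The start is one located arrangement of the partners, in one conformer, which need not be the lowest. The guess for the barrier, 9.0 kcal/mol, turned out 14.6 kcal/mol too low. Counted from the start, the final form is 9.1 kcal/mol higher. The guess of -1.0 kcal/mol for the end minus the start turned out 10.1 kcal/mol too low. The remaining steps of the cycle were not calculated.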